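A: What does it take for `FC(F)(F)[C@@H:3]1[CH:1]=[CH:7][CH:9]=[CH:8]1>>FC(F)(F)[C:3]1=[CH:1][CH:7]=[CH:9][CH2:8]1` to happen, and how high is the barrier?

B: Start with the bonds that have to be made and broken. H3-C8 forms and H3-C3 breaks, so one hydrogen changes carbons. No other bond forms or breaks, and the ring stays a ring.

Now read the reactant. The ring has five carbons, and going around it you meet C3, C1, C7, C9 and C8, with C8 joined back to C3. C3 and C8 are therefore direct neighbours. C3 is the saturated ring carbon: it has single bonds to C1, C8, H3 and the carbon of the trifluoromethyl group. C1-C7 and C9-C8 are the double bonds as drawn, and C7-C9 is the single bond that links them.

Next, walk the electrons around the ring from the hydrogen's two ends. C8 takes H3, and that carbon has room for it by giving up its double bond, so C9-C8 drops to a single bond. C3 gives up H3 and must make up for that bond, so C3-C1 rises to a double bond. C1 cannot keep its double bond to C7 as well, so C1-C7 drops to a single bond. That leaves C7 and C9 to pair up, and C7-C9 rises to a double bond.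

Count the double bonds on both sides: two in the reactant, two in the product. What changes is where they stand. C8 is now the saturated ring carbon and carries two hydrogens, while the trifluoromethyl group stays on C3, which is now a carbon of a double bond. All of these changes belong to the same step.

What remains is the cost of that step.

No structure was relaxed in a solvent: each number there rests on single points at the gas-phase geometries and is set against the gas phase; energies are electronic, at B3LYP-D3(BJ)/def2-SVP, the barrier counted from the minimum at the reactant end of the path; 0.5 kcal/mol or less counts as about the same.

For the shift of H3 from C3 to C8, the calculation finds a barrier of 27.1 kcal/mol in the gas phase.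

In acetonitrile the conductor-like model lowers the barrier by 0.2 kcal/mol and SMD lowers it by 0.6 kcal/mol: the first counts as about the same as in the gas phase.

In toluene the conductor-like model lowers the barrier by 0.1 kcal/mol and SMD lowers it by 0.4 kcal/mol: both count as about the same as in the gas phase.

Between the two solvents in the conductor-like model the barrier differs by 0.1 kcal/mol, which counts as about the same.

The charges are IAO charges.

The named atoms are H3 and the ring carbons C3, C1, C7, C9 and C8; at them H3-C8 forms, H3-C3 breaks, C3-C1 and C7-C9 rise to double bonds, and C1-C7 and C9-C8 drop to single bonds.

At the transition state the named atoms bear 0.20 e more charge, signs aside, than at the reactant end of the path.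

Of every 100 steps computed alike whose named atoms bear over 0.10 e more charge, signs aside, at the transition state, acetonitrile in the conductor-like model lowers the barrier in 64, leaves it about the same in 20 and raises it in 16: this step is one of the 20 with about the same barrier; in SMD acetonitrile lowers this step's barrier.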